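In `C1CCN(/[CH:2]=[CH:5]\[O:6][CH2:7][CH:9]=[CH2:8])C1` the double bond between C2 and C5 carries two heteroatom groups: the nitrogen of a saturated five-membered amine ring is attached to C2, and the ether oxygen O6 is attached to C5. O6 is linked through the methylene carbon C7 to an allyl unit, in which C9 is doubly bonded to the terminal methylene carbon C8. Read along the chain, the atoms C2, C5, O6, C7, C9 and C8 make up an allyl vinyl ether. The product `C1CCN([C@@H:2]([CH2:8][CH:9]=[CH2:7])[CH:5]=[O:6])C1` shows what becomes of that chain. C2-C8 forms as a new carbon-carbon bond. O6-C7 breaks. C5-O6 rises to a double bond, so C5 ends as the carbon of an aldehyde group. C7-C9 rises to a double bond, which makes C7 the new terminal methylene carbon. C2-C5 drops to a single bond, and C9-C8 drops to a single bond. C2 ends as a stereocentre that bears the amine nitrogen, the aldehyde group and the allyl group. At the saddle point the reacting atoms form a ring of six atoms in a chair shape. The saddle point and the minima on both sides of it were optimised at B3LYP-D3(BJ)/def2-SVP in the gas phase; every other level enters as a single-point energy on those geometries.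

How high is the barrier of this rearrangement, and by how much does the number differ when the energy is evaluated at another level? The convention comes before any value: what follows is electronic energy at B3LYP-D3(BJ)/def2-SVP in the gas phase wherever nothing else is named, with each barrier counted from the reactant at its lowest located minimum. The shifts are taken with the geometry's own level as the starting point. With the other basis set, going from B3LYP-D3(BJ)/def2-SVP to B3LYP-D3(BJ)/def2-TZVP//B3LYP-D3(BJ)/def2-SVP, in electronic energy in the gas phase, lowers the barrier, counted from the reactant at its lowest located minimum, by 1.5 kcal/mol. For the second pair of levels, going from B3LYP-D3(BJ)/def2-SVP to ωB97X-D/6-311+G(d,p)//B3LYP-D3(BJ)/def2-SVP, in electronic energy in the gas phase, raises the barrier, counted from the reactant at its lowest located minimum, by 6.3 kcal/mol. Finally, going from B3LYP-D3(BJ)/def2-SVP to ωB97X-D/def2-SVP//B3LYP-D3(BJ)/def2-SVP, in electronic energy in the gas phase, raises the barrier, counted from the reactant at its lowest located minimum, by 8.4 kcal/mol.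

The barriers themselves come next, in the same order of levels. The computed starting value is a 20.5 kcal/mol barrier in electronic energy above the reactant at its lowest located minimum at B3LYP-D3(BJ)/def2-SVP in the gas phase. The single point that comes next yields a 19.1 kcal/mol barrier in electronic energy above the reactant at its lowest located minimum at B3LYP-D3(BJ)/def2-TZVP//B3LYP-D3(BJ)/def2-SVP in the gas phase. The third value is a 26.8 kcal/mol barrier in electronic energy above the reactant at its lowest located minimum at ωB97X-D/6-311+G(d,p)//B3LYP-D3(BJ)/def2-SVP in the gas phase. The fourth is a 28.9 kcal/mol barrier in electronic energy above the reactant at its lowest located minimum at ωB97X-D/def2-SVP//B3LYP-D3(BJ)/def2-SVP in the gas phase.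

What does the step release or cost between reactant and product? The geometry's own level gives a reaction energy in electronic energy between the separate, relaxed molecules of the two sides at B3LYP-D3(BJ)/def2-SVP in the gas phase that comes to -12.7 kcal/mol. Next in the order stands a reaction energy in electronic energy between the separate, relaxed molecules of the two sides at B3LYP-D3(BJ)/def2-TZVP//B3LYP-D3(BJ)/def2-SVP in the gas phase that comes to -14.2 kcal/mol. The third entry is a reaction energy in electronic energy between the separate, relaxed molecules of the two sides at ωB97X-D/6-311+G(d,p)//B3LYP-D3(BJ)/def2-SVP in the gas phase that comes to -18.3 kcal/mol. The fourth entry is a reaction energy in electronic energy between the separate, relaxed molecules of the two sides at ωB97X-D/def2-SVP//B3LYP-D3(BJ)/def2-SVP in the gas phase that comes to -15.3 kcal/mol.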